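Notes to self on the ring closure `C[c:9]1[c:3](O)[cH:8][nH][c:2]1O>>C[C:9]1=[C:3](O)[CH:8]2N[C:2]12O`. The forecaster saw the two drawn structures, the list of bonds that change, the level and the medium, and nothing else; no energy and no geometry from the calculation was on view.

What the drawings say. The reactant `C[c:9]1[c:3](O)[cH:8][nH][c:2]1O` is a five-membered ring with one nitrogen. C2 and C8 are the two carbons next to that nitrogen. C2 carries a hydroxyl group, C3 carries the other hydroxyl group, C9 carries the methyl group, and C8 carries a hydrogen. In the product `C[C:9]1=[C:3](O)[CH:8]2N[C:2]12O` the new bond C2-C8 forms, so a three-membered ring with the nitrogen is fused to a four-membered carbon ring. C3-C9 rises to a double bond, and C2-C9 and C3-C8 drop to single bonds. No bond breaks.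

Now the forecast. The forecaster reasoned that the cost would lie in giving up the delocalised ring and in building two small fused rings. It reasoned that the hydroxyl and methyl groups would give the closure no help. The forecaster concluded that the product should lie high above the reactant, so it expected a saddle point that looks like the product. The forecaster pictured C2 and C8 as having covered a good part of their approach by then. The barrier was expected to be very high.

Then the calculation, geometry first. At the saddle point the calculation gives a C2-C8 distance of 1.90 Å at the transition state, and the same contact ends as a C2-C8 distance of 1.48 Å at the product end of the path. A convention for what comes next: bond orders are Wiberg bond orders in the IAO basis and charges are IAO charges, at B3LYP-D3(BJ)/def2-SVP. The calculation gives a C2-C8 bond order of 0.48 at the transition state, and C2-C8 has made 46% of its change in bond order. Around the carbon ring it gives a C2-C9 bond order of 0.98, a C3-C9 bond order of 1.60 and a C3-C8 bond order of 1.04. The charges on the two closing carbons are worth noting as well: the calculation puts 0.26 e on C2 at the reactant end of the path and -0.21 e on C8. At the saddle point it puts 0.41 e on C2 at the transition state and -0.34 e on C8. As for the course of the closure, the path has a single stage.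

How high is all this? The convention: unless something else is named, an energy here is an electronic energy at ωB97M-V/def2-TZVP on geometries from B3LYP-D3(BJ)/def2-SVP in the gas phase, and a barrier is counted from the minimum at the reactant end of the path. The calculation gives an 81.1 kcal/mol barrier in electronic energy above the minimum at the reactant end of the path at ωB97M-V/def2-TZVP//B3LYP-D3(BJ)/def2-SVP in the gas phase. The product side comes out with a reaction energy of 64.3 kcal/mol in electronic energy between the minima at the two ends of the path at ωB97M-V/def2-TZVP//B3LYP-D3(BJ)/def2-SVP in the gas phase. For a check across functionals, on this one geometry the barrier in electronic energy above the minimum at the reactant end of the path in the gas phase comes to 85.0 kcal/mol at B3LYP-D3(BJ)/def2-SVP, 82.7 kcal/mol at M06-2X/def2-TZVP and 81.1 kcal/mol at ωB97M-V/def2-TZVP.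

Verdicts, item by item. On the distance: the blind forecast of 1.85 Å for C2-C8 at the transition state came out 0.05 Å too short, which counts as a hit. On where the saddle point lies: the blind forecast that the transition state would be late does not hold: the saddle point is central. On the height: the blind forecast of 78.0 kcal/mol for the barrier in electronic energy above the minimum at the reactant end of the path at ωB97M-V/def2-TZVP//B3LYP-D3(BJ)/def2-SVP in the gas phase came out 3.1 kcal/mol too low.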